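At the reactant end of the path, before any bond has started to change, the molecule is `[C-]#[N+]c1ccccc1C1CCC1`, a benzene ring with two neighbouring substituents. With its reacting atoms labelled, it is `c1cc[c:1]([N+:5]#[C-:6])c(C2CCC2)c1`, and the product at the other end of the path is `c1cc[c:1]([C:6]#[N:5])c(C2CCC2)c1`. The whole step as drawn is `c1cc[c:1]([N+:5]#[C-:6])c(C2CCC2)c1>>c1cc[c:1]([C:6]#[N:5])c(C2CCC2)c1`. The step drawn here, read from left to right, is a rearrangement of an isocyanide to a nitrile.

Three atoms carry labels, and the account of the step can stay with them. C1 is a carbon of the benzene ring. In the reactant it is bonded to N5, and N5 is bonded to C6, the terminal atom of the group. The drawing puts a formal positive charge on N5, a formal negative charge on C6 and a triple bond between these two atoms. C6 has no other neighbour in the reactant. In the product the two atoms stand in the reverse order along the chain: C1 is bonded to C6, C6 carries the triple bond to N5, and N5 is the terminal atom. Neither atom carries a formal charge there.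

The list of changes is short. The C1-C6 bond forms, and the C1-N5 bond breaks. One bond forms and one breaks, and no atom enters or leaves the molecule. The triple bond between the two atoms of the group is drawn on both sides, and they stay joined in reactant and product alike. Read from the drawings, the net change at C1 lies in the atom bonded to it: nitrogen in the reactant, carbon in the product.

The surroundings of the reacting atoms can be read just as directly. C1 has two ring neighbours. One of them carries a hydrogen atom, and the other carries the cyclobutyl group. The cyclobutyl group is a saturated ring of four carbon atoms, joined to the benzene ring through one of them. The benzene ring has six carbon atoms, and four of them carry hydrogen. N5 and C6 bear no substituent beyond C1 and each other. The cyclobutyl group stands in the same place in reactant and product, and none of its bonds is among those that change.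

The drawings show only the two ends of the path. How far have C1-C6 and C1-N5 come at the saddle point, and how high does that point lie?

A bond's progress is the share made of its change in Wiberg bond order from end to end of the path; the energies, electronic, in the gas phase, at B3LYP-D3(BJ)/def2-SVP, count from the minimum at the reactant end of the path. The barrier comes to 41.3 kcal/mol, the reaction energy to -19.1 kcal/mol. The saddle point has C1-C6 at 1.63 Å (bond order 0.69) and C1-N5 at 1.80 Å (bond order 0.44). 61%: so far, on the mean, the two forming and breaking bonds have come at the saddle point; over 195 steps of the class, computed alike, the median is 61%, and the middle eight tenths run from 53% to 62%: this step lies at that median. Three classes computed alike, in the order of their median reaction energies, each with that median and with the median of how far the bonds have come at its saddle points: 274 steps of the kind a retro-Diels-Alder loss of dinitrogen from a 3,6-dihydropyridazine to a diene: -31.5 kcal/mol, 38%; this step's own class, 195 steps: -19.3 kcal/mol, 61%; 632 steps of the kind an electrocyclic ring opening of a cyclobutenone to a vinylketene: -1.5 kcal/mol, 59%.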